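Notes on one swap at one carbon. The tert-butyl case as drawn: `C=C[C:3]#[N+:7][O-:8].CC(C)(C)[C:5]#[CH:6]>>C=C[c:3]1[n:7][o:8][cH:6][c:5]1C(C)(C)C`. The dimethoxyboryl case as drawn: `C=C[C:3]#[N+:7][O-:8].COB(OC)[C:5]#[CH:6]>>C=C[c:3]1[n:7][o:8][cH:6][c:5]1B(OC)OC`. The nitrile oxide is the same in both, with a vinyl group on C3, its carbon end, and O8 at its other end. The alkyne carbon C6 is terminal and carries a hydrogen. C5 carries the group that changes: tert-butyl in one member, dimethoxyboryl in the other. Two bonds form, C3-C5 and O8-C6. The varied group therefore stands directly on an atom that gains a bond, and in the product it sits on the ring carbon next to the one with the vinyl group.

The forecaster reasoned that the tert-butyl group would get in the way of the C3-C5 bond and would give no electronic help in return. It reasoned that the empty orbital on boron would lower the accepting orbital of the alkyne and would make C5 the natural partner for C3. It also expected the flat boryl group to demand less room there. The forecaster expected both effects to favour the boryl alkyne, and it guessed a size for the gap.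

The level is ωB97M-V/def2-TZVP//B3LYP-D3(BJ)/def2-SVP in the gas phase, the energies are given in electronic energy and a barrier is counted from the separated molecules, unless something else is named. The blind forecast that the dimethoxyboryl member would have the lower barrier holds: the barrier in electronic energy above the separated molecules at ωB97M-V/def2-TZVP//B3LYP-D3(BJ)/def2-SVP in the gas phase for the tert-butyl member, 19.5 kcal/mol, is higher than that for the dimethoxyboryl member, 12.8 kcal/mol. On the size of the gap, the blind forecast of 4.0 kcal/mol for the gap by which the dimethoxyboryl member would lie below the other, both barriers taken in electronic energy above the separated molecules at ωB97M-V/def2-TZVP//B3LYP-D3(BJ)/def2-SVP in the gas phase, came out 2.7 kcal/mol too small. In the calculation, the barrier in electronic energy above the separated molecules at ωB97M-V/def2-TZVP//B3LYP-D3(BJ)/def2-SVP in the gas phase of the dimethoxyboryl member lies 6.7 kcal/mol below that of the tert-butyl member.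

Now the two transition states. By bond order is meant the Wiberg bond order in the IAO basis, by charge the IAO charge, at B3LYP-D3(BJ)/def2-SVP. The group stands on C5. The bond to ask about is C3-C5. C3-C5 at the transition state of the tert-butyl member, 2.33 Å, is longer than that bond at the transition state of the dimethoxyboryl member, 2.26 Å. Next comes the other new bond, at the oxygen: the two members are about the same in the O8-C6 distance and the charge on O8, all at the transition state. How evenly do the two bonds form in each member? C3-C5 and O8-C6 are about equally far along at the transition state of the tert-butyl member, and C3-C5 and O8-C6 are about equally far along at the transition state of the dimethoxyboryl member. As for the place on the path, the transition state is early in both members.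

Charges next, starting at the carbon that carries the group: the charge on C5 at the transition state of the tert-butyl member, -0.07 e, is more positive than that at the transition state of the dimethoxyboryl member, -0.20 e. On the terminal alkyne carbon, the charge on C6 at the transition state of the dimethoxyboryl member, -0.14 e, is more positive than that at the transition state of the tert-butyl member, -0.19 e. On the carbon that meets C5, the charge on C3 at the transition state of the dimethoxyboryl member, 0.05 e, is more positive than that at the transition state of the tert-butyl member, 0.02 e.

Over the whole step, the reaction energy in electronic energy between the separate, relaxed molecules of the two sides at ωB97M-V/def2-TZVP//B3LYP-D3(BJ)/def2-SVP in the gas phase for the tert-butyl member, -80.3 kcal/mol, and that for the dimethoxyboryl member, -79.6 kcal/mol, are about the same.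

How does the barrier go with the C3-C5 distance at the transition state in this pair?

In this pair the lower barrier in electronic energy above the separated molecules at ωB97M-V/def2-TZVP//B3LYP-D3(BJ)/def2-SVP in the gas phase goes with the shorter C3-C5 distance at the transition state.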